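The bonds to make in `[CH:8]#[N+:6][CH2-:4].COC[C:7]#[C:5]C>>COC[C:7]1=[C:5](C)[CH2:4][N:6]=[CH:8]1` are C8-C7 and C4-C5, while the two triple bonds, C7-C5 and the one at N6, end up double. As drawn, from left to right, this step is a 1,3-dipolar cycloaddition of a nitrile ylide to an alkyne. The ylide `[CH:8]#[N+:6][CH2-:4]` is a three-atom chain: C8 carries one hydrogen and a triple bond to the positively charged N6, and C4 is a methylene end with the negative charge. In the alkyne `C[C:5]#[C:7]COC`, C7, the partner of C8, carries a methoxymethyl group, and C5, the partner of C4, a methyl group. The product `COC[C:7]1=[C:5](C)[CH2:4][N:6]=[CH:8]1` is a neutral five-membered ring of C7, C5, C4, N6 and C8, with C4 a ring methylene between N6 and C5, and C8 bearing its one hydrogen. Barriers from the complex of the two partners, in electronic energy, in the gas phase, on geometries optimised at B3LYP-D3(BJ)/def2-SVP. +1.5 kcal/mol: by so much this step's barrier moves from B3LYP-D3(BJ)/def2-SVP, 10.8 kcal/mol, to ωB97M-V/def2-TZVP, 12.3 kcal/mol. Over 42 steps of the class, computed alike, that change has a median of +1.2 kcal/mol; its middle eight tenths run from +0.4 kcal/mol to +1.8 kcal/mol: this step lies inside that span. Take the barrier at B3LYP-D3(BJ)/def2-SVP of a next step computed alike and add the median of its class; the barrier at ωB97M-V/def2-TZVP should lie within 0.8 kcal/mol of that: the sum lay that near in eight of ten or more of the steps counted. Left as it stands, this step's 10.8 kcal/mol at B3LYP-D3(BJ)/def2-SVP lies 1.5 kcal/mol from its barrier at ωB97M-V/def2-TZVP; adding the median gives 12.0 kcal/mol and leaves 0.3 kcal/mol: within the allowance. The 42 steps counted include this step.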